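The problem. The reaction is `N#[C:2][C@H:8](O)[CH2:9][OH:5]>>O[CH:8]=[CH2:9].N#[C:2][OH:5]`: one molecule, `N#C[C@H](O)CO`, gives two, `C=CO` and `N#CO`. How high is the barrier of this step, and what is its reaction energy? What follows is electronic energy at B3LYP-D3/TZVP in the gas phase wherever nothing else is named, with each barrier counted from the reactant as the data set optimised it on its own. The saddle point and the energies, at B3LYP-D3/TZVP, come from the RGD1 data set, which assigned the saddle point to this reaction with a trained classifier and reports no path followed from it at a DFT level; ours, on the data set's geometries, are the bond orders and charges, at B3LYP-D3(BJ)/def2-SVP.

Which bonds change? In the reactant, C8 carries the cyano carbon C2, a hydroxyl group and the methylene carbon C9, and C9 carries the hydroxyl oxygen O5. In the products, O5 is bonded to C2, and C8 and C9 are joined by a double bond. So O5-C2 forms, C8-C2 breaks, C9-O5 breaks, and C8-C9 rises to a double bond. No hydrogen changes its place.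

What kind of transition state follows from that list? The four reacting atoms C2, C8, C9 and O5 make a ring of four.

What would one expect for the height? The forecaster reasoned that a four-membered ring with no hydrogen transfer and no extra pi electrons should be costly. It reasoned that the migrating oxygen would have poor overlap, and that the old sigma bonds would be given up before the new bonds repay much. The forecaster thought that the cyano carbon would accept the lone pair of O5 willingly, and that the enol product should be stabilised by its oxygen. Both features were expected to take something off the cost without removing it.

What does the calculation give? It gives a barrier of 73.6 kcal/mol in electronic energy at B3LYP-D3/TZVP in the gas phase (above the reactant as the data set optimised it on its own). On the height: the blind forecast of 57.0 kcal/mol for the barrier in electronic energy at B3LYP-D3/TZVP in the gas phase (above the reactant as the data set optimised it on its own) lies 16.6 kcal/mol under the calculated value.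

What would one expect for the two lengths at C2? The forecaster expected C8-C2 to be substantially stretched, since it thought that cleaving this bond is what releases the leaving fragment. The forecaster expected O5-C2 to be the shorter of the two, because it pictured the oxygen as already bonding to the cyano carbon.

Where do the atoms stand at the saddle point? The calculated geometry has O5-C2 at 1.51 Å and C8-C2 at 1.60 Å and C9-O5 at 1.94 Å at the transition state. On the forming bond: the forecast of 1.95 Å for O5-C2 is 0.44 Å longer than the calculated value. On the breaking carbon-carbon bond: the forecast of 2.12 Å for C8-C2 is 0.52 Å longer than the calculated value.

How far has each bond changed there? One definition is needed: by bond order is meant the Wiberg bond order in the IAO basis, by charge the IAO charge, at B3LYP-D3(BJ)/def2-SVP on the data set's geometries. The calculation gives an O5-C2 bond order of 0.73 at the transition state and a C8-C2 bond order of 0.77. On the two breaking bonds: the bond order of C9-O5 at the transition state, 0.46, is smaller than that of C8-C2, 0.77. The bond between the two carbons of the forming enol shows a C8-C9 bond order of 1.13 at the transition state. In shares of the whole change, O5-C2 stands at 63% of its change in bond order, and C8-C2 stands at 24% of its change in bond order. For the bond from the methylene carbon to oxygen, C9-O5 stands at 55% of its change in bond order. On the pair at C2: at the transition state, C8-C2 is less advanced than O5-C2. On the two breaking bonds again: at the transition state, C9-O5 is further along than C8-C2.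

Where does the transition state lie between the two sides? On average, the three forming and breaking bonds have made 47% of their change in bond order on average at the transition state, and the transition state is central. The calculation also gives a synchronicity of 0.76 at the transition state.

Where does the charge sit in the ring? The calculation puts -0.45 e on O5 at the transition state and 0.21 e on C2.

What of the two sides themselves? The calculation gives a reaction energy in electronic energy at B3LYP-D3/TZVP in the gas phase (between the molecules of the two sides, each as the data set optimised it on its own) that comes to 25.1 kcal/mol. For the way back it gives a reverse barrier of 48.5 kcal/mol in electronic energy at B3LYP-D3/TZVP in the gas phase (above the separate products, each as the data set optimised it on its own).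

Answer: a barrier of 73.6 kcal/mol in electronic energy at B3LYP-D3/TZVP in the gas phase (above the reactant as the data set optimised it on its own); a reaction energy of 25.1 kcal/mol in electronic energy at B3LYP-D3/TZVP in the gas phase (between the molecules of the two sides, each as the data set optimised it on its own).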